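`[Pd+:6]<-1(<-[P:3](CC[P:4]1(C(C)C)C(C)C)(C(C)C)C(C)C)[CH2:1][CH2:5]c1cccc(Cl)c1-c1noc(c1C(N[C@H]1CC[C@@H](C)CC1)=O)C`

Both sides of this step keep the same frame: the ethane bridge between P3 and P4, the isopropyl groups on those phosphorus atoms, and the aryl ring on C5. That ring carries a chlorine on one meta carbon and an isoxazole on the ortho carbon beside it, and the isoxazole holds a methyl group plus an amide to a methylcyclohexyl ring. Here is the step: `[Pd+:6]<-1(<-[P:3](CC[P:4]1(C(C)C)C(C)C)(C(C)C)C(C)C)[CH2:1][CH2:5]c1cccc(Cl)c1-c1noc(c1C(N[C@H]1CC[C@@H](C)CC1)=O)C>>[PdH+:6]<-1<-2(<-[CH2:1]=[CH:5]1c1cccc(Cl)c1-c1noc(C)c1C(N[C@H]1CC[C@H](CC1)C)=O)<-[P:4](CC[P:3]2(C(C)C)C(C)C)(C(C)C)C(C)C`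

What happens here is a beta-hydride elimination at cationic palladium. In the drawing Pd6-H5 forms while C5-H5 breaks; C5 joins Pd6 as part of the bound alkene. The neural network potential OrbMol v2 yielded geometries and energies. Around Pd6 at the start I count C1, P3 and P4 as the drawn contacts. The ligands on Pd6 at the start include bis(diisopropylphosphino)ethane. At the start H5 and C5 are held by Pd6 in an agostic contact that is not drawn. On Pd6, C1 lies opposite P4 at the start and the former H5 opposite P3 at the end, and no rearranged form was computed. The whole bears one positive charge overall, and the counterion was left out.

The forecaster worked blind, with the drawing, the type of step and a note on the start, and no number. It reasoned that the start was already well along the path: the chelating diphosphine with its narrow bite held the cationic metal, and the agostic C5-H5 bond filled the remaining site, leaving that bond stretched and H5 near Pd6. With no site to open and no rotation needed, it judged that only a short slide of H5 from C5 onto Pd6 remained, and it counted on a small barrier. It took the isopropyl groups to crowd the metal yet change little along so short a path, and it weighed the electron-rich phosphines, which helped the metal accept a hydride, against the new hydride and the alkene each sitting opposite a phosphorus, a strongly competing position. It pictured the aryl group on C5 twisting out of the plane and gaining only part of the styrene conjugation, though some strain eased as C5 flattened and the cationic metal held the aryl alkene well. Overall it placed the hydrido alkene complex slightly uphill, with only a short climb for the reverse step. A slightly uphill step suggested a somewhat late saddle, with Pd6-H5 almost fully formed and C5-H5 well stretched.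

Now the calculation. OrbMol v2 imitates ωB97M-V/def2-TZVPD; a small network trained at this level on similar steps corrected the electronic energies. The electronic energies include no zero-point energy, and a hydrogen moves in this step. Values are gas-phase electronic energy, measured from the starting minimum. The calculation puts a 5.7 kcal/mol barrier on this step. A single starting conformer underlies the barrier. On the barrier the forecaster named 5.0 kcal/mol, which is 0.7 kcal/mol too low. The end lies 3.3 kcal/mol above the start. The guess of 2.5 kcal/mol for end minus start came out 0.8 kcal/mol too low. One barrier of the step, forward or back, lies near the method's error.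

Geometry next, starting with the travelling hydrogen. C5-H5 is 1.17 Å at the outset and 1.70 Å at the top. The guess for C5-H5 at the transition state, 1.48 Å, proved 0.22 Å too short. At the top Pd6-H5 is 1.59 Å, at the finish 1.57 Å. On Pd6-H5 at the transition state the forecaster offered 1.62 Å, which is 0.03 Å too long.

Then the carbons that become the alkene. At the outset Pd6-C5 is 2.34 Å, at the top 2.27 Å. Pd6-C1 stands at 2.16 Å at the top, against 2.04 Å at the outset and 2.29 Å at the finish. C1-C5 goes from 1.50 Å through 1.41 Å at the top to 1.37 Å.

Last come the chelate arms, which I read as a pair. At the outset Pd6-P3 is 2.24 Å, at the top 2.33 Å, at the finish 2.37 Å. At the outset Pd6-P4 is 2.36 Å, at the top 2.30 Å, at the finish 2.25 Å.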